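The starting molecule `C[N:1](O)[C:9](=[O:4])[CH:8](O)CO` is built around the carbonyl carbon C9. On one side C9 is bonded to the nitrogen N1, which carries a methyl group and a hydroxyl group. On the other side it is bonded to C8, a carbon that bears a hydrogen, a hydroxyl group and a hydroxymethyl group. The oxygen O4 is drawn with a double bond to C9.

What has to happen to reach the products `[O+:4]#[C-:9]` and `C[N:1](O)[CH:8](O)CO`? C9 leaves with O4 as carbon monoxide. The bond C8-C9 breaks and the bond N1-C9 breaks. The two neighbours that C9 held apart are joined directly: C8-N1 forms. The substituents on N1 and on C8 are the same groups on both sides of the arrow.

What shape do the reacting atoms take at the saddle point? N1, C8 and C9 form a ring of three atoms there, and O4 stands outside that ring, attached to C9.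

The saddle point and the minima on both sides of it were optimised at B3LYP-D3(BJ)/def2-SVP. All other levels are single points on those structures. Three questions are open. What does the dispersion term do to the height of the barrier? What does each of the two levels with the triple-zeta basis set do to it? And how high is the barrier at each level?

One convention comes before any energy: barriers are counted from the minimum at the reactant end of the path; unless something else is named they are given in electronic energy, in the gas phase, at B3LYP-D3(BJ)/def2-SVP.

The dispersion term is the place to begin, with the basis set unchanged. The two calculations differ only in this term, and at B3LYP-D3(BJ)/def2-SVP, in electronic energy, the D3(BJ) dispersion term lowers the barrier, counted from the minimum at the reactant end of the path, by 1.5 kcal/mol.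

Next comes the change to another functional and basis set at once. For this step, in electronic energy in the gas phase, the change from B3LYP-D3(BJ)/def2-SVP to M06-2X/def2-TZVP//B3LYP-D3(BJ)/def2-SVP raises the barrier, counted from the minimum at the reactant end of the path, by 3.6 kcal/mol.

The remaining level is treated in the same way. For the same saddle point, in electronic energy in the gas phase, the change from B3LYP-D3(BJ)/def2-SVP to ωB97M-V/def2-TZVP//B3LYP-D3(BJ)/def2-SVP raises the barrier, counted from the minimum at the reactant end of the path, by 2.4 kcal/mol.

Now the heights themselves, level by level. Computed for the extrusion of C9 and O4, the barrier in electronic energy above the minimum at the reactant end of the path in the gas phase, always with the saddle point and the minima on both sides as optimised at B3LYP-D3(BJ)/def2-SVP, comes to 81.4 kcal/mol at B3LYP-D3(BJ)/def2-SVP, 82.9 kcal/mol at B3LYP/def2-SVP, 85.0 kcal/mol at M06-2X/def2-TZVP and 83.8 kcal/mol at ωB97M-V/def2-TZVP.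

What separates the two ends of the path? The geometry's own level yields a 20.9 kcal/mol reaction energy in electronic energy between the minima at the two ends of the path at B3LYP-D3(BJ)/def2-SVP in the gas phase. Leaving out the dispersion term, one obtains a 21.3 kcal/mol reaction energy in electronic energy between the minima at the two ends of the path at B3LYP/def2-SVP//B3LYP-D3(BJ)/def2-SVP in the gas phase. The third level in the series returns a 15.7 kcal/mol reaction energy in electronic energy between the minima at the two ends of the path at M06-2X/def2-TZVP//B3LYP-D3(BJ)/def2-SVP in the gas phase. The fourth level assigns the step a 14.9 kcal/mol reaction energy in electronic energy between the minima at the two ends of the path at ωB97M-V/def2-TZVP//B3LYP-D3(BJ)/def2-SVP in the gas phase.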